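`C[C:8]1=C[CH:4]=[CH:9][C:2]1=O`

Four atoms, C8, C4, C9 and C2, make up the ring in which the bonds change at the saddle point of this step. The starting ketone `C[C:8]1=C[CH:4]=[CH:9][C:2]1=O` is a five-membered carbocycle with a methyl group on C8 and the carbonyl carbon C2 as its neighbour. In the step `C[C:8]1=C[CH:4]=[CH:9][C:2]1=O>>C[C:8]1=C[CH:4]1[CH:9]=[C:2]=O` the bond C2-C8 breaks and the bond C8-C4 forms. C9-C4 drops to a single bond, and C2-C9 rises to a double bond. The product `C[C:8]1=C[CH:4]1[CH:9]=[C:2]=O` therefore carries a three-membered ring that contains C8 and C4, with the chain of C9, C2 and the oxygen atom attached at C4.

The saddle point and the minima on both sides of it were optimised at B3LYP-D3(BJ)/def2-SVP in the gas phase; every other level enters as a single point on those geometries. What this case can show is limited to three levels and one saddle point. The open questions are these. How high is the barrier at the level of the optimisation? What do the other two levels give? By how much does the number move from one level to the next?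

A convention comes before the energies: unless something else is named, an energy here is an electronic energy at B3LYP-D3(BJ)/def2-SVP in the gas phase, and a barrier is counted from the minimum at the reactant end of the path. For the climb to the saddle point, the calculation finds that on the geometries optimised at B3LYP-D3(BJ)/def2-SVP, the saddle point's and those of the minima on both sides, the barrier in electronic energy above the minimum at the reactant end of the path in the gas phase comes to 80.2 kcal/mol at B3LYP-D3(BJ)/def2-SVP, 79.8 kcal/mol at B3LYP/def2-SVP and 80.8 kcal/mol at ωB97M-V/def2-TZVP.

The reaction energies are a separate matter. The optimisation level yields a 49.1 kcal/mol reaction energy in electronic energy between the minima at the two ends of the path at B3LYP-D3(BJ)/def2-SVP in the gas phase. Leaving out the dispersion term leads to a 47.9 kcal/mol reaction energy in electronic energy between the minima at the two ends of the path at B3LYP/def2-SVP//B3LYP-D3(BJ)/def2-SVP in the gas phase. The third level returns a 48.1 kcal/mol reaction energy in electronic energy between the minima at the two ends of the path at ωB97M-V/def2-TZVP//B3LYP-D3(BJ)/def2-SVP in the gas phase.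

There remain the shifts of the barrier against the level of the geometries, taken in the same order of levels. As for the dispersion term, at B3LYP-D3(BJ)/def2-SVP, in electronic energy, the D3(BJ) dispersion term moves the barrier, counted from the minimum at the reactant end of the path, by 0.4 kcal/mol, which counts as about the same. As for the third level, set against B3LYP-D3(BJ)/def2-SVP, ωB97M-V/def2-TZVP//B3LYP-D3(BJ)/def2-SVP moves the barrier, counted from the minimum at the reactant end of the path, by 0.6 kcal/mol, which counts as about the same, both in electronic energy in the gas phase.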